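The bonds to make and to break can be read straight off the drawing: `C[Si](C)(C)[N:1]=[N+:5]=[N-:2].C1[CH:6]=[CH:3]1>>C[Si](C)(C)[N:1]1[N:5]=[N:2][C@@H:3]2C[C@H:6]12`. As drawn, from left to right, this step is a 1,3-dipolar cycloaddition of an azide to an alkene. Two bonds have to be made: N1-C6 forms and N2-C3 forms. No bond breaks outright. N1-N5 drops to a single bond, and C6-C3 drops to a single bond. Two molecules stand on the left. One is trimethylsilyl azide, `C[Si](C)(C)[N:1]=[N+:5]=[N-:2]`: a chain of three nitrogens, N1, N5 and N2, with a silicon on N1 that carries three methyl groups. N5 has a formal plus charge and N2, at the end of the chain, a formal minus charge. The other is cyclopropene, `[CH:3]1=[CH:6]C1`: a ring of three carbons in which C6 and C3 are the doubly bonded pair, each with one hydrogen, and the third carbon is a methylene group. One molecule stands on the right, `C[Si](C)(C)[N:1]1[N:5]=[N:2][C@@H:3]2C[C@@H:6]21`, with no formal charges. Its new five-membered ring runs N1, N5, N2, C3, C6, and it shares the C3-C6 edge with the three-membered carbon ring. N1 is now bonded to silicon, N5 and C6, while N5 and N2 are joined by a double bond. C3 and C6 each hold one hydrogen, and each is a stereocentre as drawn. The comparison is of electronic energies in the gas phase; reaction energies are differences between the separate, relaxed molecules of the two sides; the geometries come from B3LYP-D3(BJ)/def2-SVP and stay the same at both levels. At B3LYP-D3(BJ)/def2-SVP this step's reaction energy is -47.7 kcal/mol; at ωB97M-V/def2-TZVP it is -50.6 kcal/mol; the shift is -2.9 kcal/mol. For this class (636 counted steps), shifts run from -3.9 kcal/mol to -1.6 kcal/mol in eight cases of ten, with a median of -2.8 kcal/mol; among those counted, this step lies inside that span. With a further step of this class in hand, the class's rule gives its reaction energy at ωB97M-V/def2-TZVP as the one at B3LYP-D3(BJ)/def2-SVP less 2.8 kcal/mol, allowing 1.2 kcal/mol, as far as that span reaches from the median; such a margin covers the move from one level to the other and says nothing of the error left at the second. Worked on this step, -47.7 kcal/mol less 2.8 kcal/mol makes -50.5 kcal/mol, against -50.6 kcal/mol at ωB97M-V/def2-TZVP, a gap of 0.1 kcal/mol, inside the margin.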